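What happens in this step, and which groups sit at the atoms that react?

Let us begin with the groups on the reacting atoms in the step as drawn: `C/[C:5]([N:2]=[N+:1]=[N-:7])=[N:6]\c1ccc(C2CC2)cc1>>C[c:5]1[n:2][n:1][n:7][n:6]1-c1ccc(C2CC2)cc1`. The step drawn here, read from left to right, is an azide-tetrazole ring closure.

In the reactant, C5 has three neighbours: it carries a methyl group, it holds the azide group through N2, and it is double-bonded to N6. N6 carries a phenyl ring, and that ring has a cyclopropyl group para to the nitrogen. The azide group runs from N2 through N1 to N7, with a formal positive charge on N1 and a formal negative charge on N7. N7 is the terminal atom, bonded to N1 alone. The open chain N6, C5, N2, N1, N7 has N6 and N7 as its two ends.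

The new bond joins those two ends: N6-N7 forms, and no bond is drawn as breaking. N6 has two neighbours in the reactant, C5 and the phenyl carbon, and N7 is its third neighbour in the product. N7 now has two neighbours, N1 and N6. In the drawn product, N6-C5 and N2-N1 drop to single bonds and C5-N2 rises to a double bond. The product carries no formal charges. It holds a five-membered ring of one carbon and four nitrogens.

The level is B3LYP-D3(BJ)/def2-SVP throughout, and the kind of energy is electronic; the structures are the gas-phase ones throughout, and a solvent model is laid on them in single-point calculations; as its zero a barrier has the reactant at its lowest located minimum. From the gas phase to a conductor-like polarizable continuum model of toluene this step's barrier goes from 13.8 kcal/mol to 13.5 kcal/mol; the shift with the change of medium is -0.3 kcal/mol. With 414 steps of this class counted, the same change of medium shifts the barrier by -0.6 kcal/mol in the median, and by -0.9 kcal/mol to -0.2 kcal/mol in eight of ten; this step is one of the counted; it lies within that span. As for a further step of this class, take 0.6 kcal/mol off the value in the gas phase, and the result estimates that step's barrier in the conductor-like model of toluene, in most cases within 0.4 kcal/mol (so far does the span reach from its median); such a margin leaves the continuum model's own error aside; the margin of this class is larger than half of its median shift (0.4 kcal/mol against 0.6 kcal/mol): in eight of ten counted steps the barrier shifts the same way, by -0.9 kcal/mol at one end and -0.2 kcal/mol at the other. This step's barrier by the rule is 13.8 kcal/mol less 0.6 kcal/mol, which is 13.2 kcal/mol; in the conductor-like model of toluene the calculation finds 13.5 kcal/mol, a distance of 0.3 kcal/mol, inside the margin; with nothing taken off the gap would be the same, 0.3 kcal/mol.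

How often such an estimate holds was counted on some computed cases of the class; for further cases it may hold less often.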